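Question: for the ring closure `N[c:8]1[n:9][c:6](C(=O)O)o[cH:2]1>>N[C:8]1=[N:9][C:6]2(C(=O)O)O[CH:2]21`, follow the computed path from reactant to product and say where the transition state lies, how the bonds change and how high the barrier is.

Answer. At the reactant end stands `N[c:8]1[n:9][c:6](C(=O)O)o[cH:2]1`, a five-membered ring made of one oxygen, one nitrogen and three carbons. C6 lies between the ring oxygen and N9 and carries the carboxylic acid group. C8 carries the amino group and is joined to N9 on one side and to C2 on the other. C2 bears a hydrogen and is joined to the ring oxygen. C6 and C2 are both neighbours of the ring oxygen, and as drawn they have no bond to each other.

The product is `N[C:8]1=[N:9][C:6]2(C(=O)O)O[CH:2]21`. Here C6-C2 is a new bond. It runs across the old ring and is shared by two rings: a three-membered ring of C6, C2 and the oxygen, and a four-membered ring of C6, C2, C8 and N9. In the drawn product C8 and N9 are joined by a double bond, while C6 is left with four single bonds, one of them to the acid group. The bonds C8-C2, C8-N9 and C6-N9 belong to the same reorganisation, and C6-C2 is the only bond that forms; none is drawn as breaking.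

Three things are open. Where on the path does the transition state lie? Do the bonds change in one go or in separate phases? How much energy does the closure cost?

Two conventions are needed for the walk along the path. For the bonding, the bond orders are of Wiberg's kind, in the IAO basis and the charges are IAO charges. For the energies, barriers are counted from the minimum at the reactant end of the path; unless something else is named they are given in electronic energy, in the gas phase, at B3LYP-D3(BJ)/def2-SVP.

The place of the saddle point comes out of the path itself: the transition state comes at 12% of the stretch of the path in which the bonds change. In terms of bonding, judged by how far the bond changes have come, the transition state is early. On the sequence of events, along the path the bonds change in one stage.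

The height of the climb is a barrier in electronic energy above the minimum at the reactant end of the path at B3LYP-D3(BJ)/def2-SVP in the gas phase that comes to 88.7 kcal/mol. A single-point energy on the same geometries yields a barrier in electronic energy above the minimum at the reactant end of the path at ωB97M-V/def2-TZVP//B3LYP-D3(BJ)/def2-SVP in the gas phase that comes to 85.5 kcal/mol.

Now past the top. What to look at is the distance between C6 and C2 across the ring, and how much bonding has built up between the two carbons. The calculation finds that at 24% of the stretch of the path in which the bonds change the electronic energy at B3LYP-D3(BJ)/def2-SVP in the gas phase is 87.3 kcal/mol above the minimum at the reactant end of the path, with C6-C2 at 1.82 Å (bond order 0.50). A marker for this bond lies close by: C6-C2 reaches half of its change at 26% of the stretch of the path in which the bonds change.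

What remains is the product end of the path. There the question is what length and bond order the bond shared by the two new rings settles at, and where the energy stands relative to the starting oxygen-nitrogen ring. Close to the end of the stretch, at 97% of the stretch of the path in which the bonds change the electronic energy at B3LYP-D3(BJ)/def2-SVP in the gas phase is 67.2 kcal/mol above the minimum at the reactant end of the path, with C6-C2 at 1.48 Å (bond order 0.89).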